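Start from the bonds to be made and broken, which the atom labels mark in the drawn reaction: `Br[c:4]1[cH:3][cH:7]o[cH:8]1.CC(=O)/[CH:6]=[CH:2]/Cl>>CC(=O)[C@@H:6]1[C@@H:7]2O[C@@H:8]([C:4](Br)=[CH:3]2)[C@H:2]1Cl`. As drawn, from left to right, this step is a Diels-Alder reaction.

On the product side, C7-C6 and C8-C2 are new, and these are the two bonds that form. No link between two atoms is gone outright; the other changes in the drawing are changes of bond order. C6-C2, the double bond of the open-chain molecule, drops to a single bond. In the furan ring, C7-C3 and C4-C8 each drop to a single bond, and C3-C4 rises to a double bond.

The first molecule, `Br[c:4]1[cH:3][cH:7]o[cH:8]1`, is a furan with bromine on C4 and hydrogen on C3, C7 and C8. The second, `CC(=O)/[CH:6]=[CH:2]/Cl`, is a methyl ketone: its double bond carries the acetyl group on C6 and chlorine on C2, drawn trans to each other, with one hydrogen on each of these carbons. The product, `CC(=O)[C@H:6]1[C@H:2](Cl)[C@H:8]2O[C@@H:7]1[CH:3]=[C:4]2Br`, is a six-membered carbon ring bridged by the former furan oxygen. That oxygen links C7 and C8. C6 bears the acetyl group, C2 bears chlorine, and bromine sits on C4, a carbon of the new double bond.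

The comparison is of electronic energies in the gas phase; the two levels differ in how the energy is computed, not in the structures: the geometries are those of B3LYP-D3(BJ)/def2-SVP; reaction energies are differences between the separate, relaxed molecules of the two sides. For this step the calculation gives a reaction energy of -10.7 kcal/mol at B3LYP-D3(BJ)/def2-SVP and of -5.9 kcal/mol at B3LYP-D3(BJ)/def2-TZVP: a shift of +4.8 kcal/mol. In this class, with 4,069 steps counted, shifts run from +5.0 kcal/mol to +8.9 kcal/mol in eight cases of ten, with a median of +7.6 kcal/mol; this step is among those counted and lies under that span. As to a further step of the class, the class's rule gives that step's reaction energy at B3LYP-D3(BJ)/def2-TZVP as the one at B3LYP-D3(BJ)/def2-SVP plus 7.6 kcal/mol, with a margin of 2.6 kcal/mol (how far that span reaches from its median); it is the shift's spread that the margin measures: how near either level comes to the true value is another matter. Applied to this step, the rule turns -10.7 kcal/mol into -3.1 kcal/mol (plus 7.6 kcal/mol); the value computed at B3LYP-D3(BJ)/def2-TZVP is -5.9 kcal/mol; the difference, 2.8 kcal/mol, is outside the margin. On the same geometries the more reliable ωB97M-V/def2-TZVP gives this step a reaction energy of -15.0 kcal/mol.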